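How do the two orientations of this diene and this alkyne compare, para against meta, on the way to their transition states?

Good question. Let us begin with what the drawing tells us, before any number comes in. The diene is `CC(=O)O[C:3]([CH:8]=[CH2:6])=[CH2:2]`. Its ester group is attached through oxygen to C3, an internal carbon of the diene. C3 is bonded directly to the methylene end C2 and also to C8, and C8 carries the other methylene end, C6. So one diene end, C2, is a direct neighbour of the ester-bearing carbon, and the other end, C6, is separated from it by C8. The alkyne is `N#C[C:5]#[CH:4]`. Its two reacting carbons differ plainly: C5 carries the cyano group and C4 carries a hydrogen.

Now ask which end can meet which. Two pairings are possible, and each makes two new bonds. The para path joins C6 to C5 and C2 to C4: `CC(=O)O[C:3]([CH:8]=[CH2:6])=[CH2:2].N#C[C:5]#[CH:4]>>CC(=O)O[C:3]1=[CH:8][CH2:6][C:5](C#N)=[CH:4][CH2:2]1`. The meta path swaps the alkyne carbons, joining C6 to C4 and C2 to C5: `CC(=O)O[C:3]([CH:8]=[CH2:6])=[CH2:2].N#C[C:5]#[CH:4]>>CC(=O)O[C:3]1=[CH:8][CH2:6][CH:4]=[C:5](C#N)[CH2:2]1`. Whichever way the pairing goes, the drawn product holds a six-membered ring. On both paths C8-C3 rises to a double bond, C6-C8 drops to a single bond and C3-C2 drops to a single bond. C5-C4 drops to a double bond.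

What might one anticipate from these structures alone? The forecaster reasoned that the ester oxygen would push electron density mainly onto C2. It reasoned that the cyano group would leave C4 as the more electrophilic alkyne carbon. The forecaster thought that the para path would bring those two carbons together, while the meta path would send C2 to the weaker acceptor carbon C5. The forecaster expected that the para path would have the lower barrier.

Here the level is ωB97M-V/def2-TZVP//B3LYP-D3(BJ)/def2-SVP in the gas phase, energies are told in electronic energy and a barrier is measured from the separated molecules, save where something else is named. As for the two barriers, the blind forecast that the para path would have the lower barrier does not hold: the barrier in electronic energy above the separated molecules at ωB97M-V/def2-TZVP//B3LYP-D3(BJ)/def2-SVP in the gas phase on the meta path, 18.6 kcal/mol, and that on the para path, 18.5 kcal/mol, are about the same.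

Let us follow each path to its saddle point and see what the two new bonds are doing there. Bond orders are Wiberg bond orders in the IAO basis, at B3LYP-D3(BJ)/def2-SVP. Take the para path: the optimised structure has C6-C5 at 2.59 Å and C2-C4 at 2.06 Å at the para transition state. C2-C4 has made 40% of its change in bond order, and C6-C5 has made 18% of its change in bond order. Setting these two pairs of atoms side by side, at the para transition state, C6-C5 is less advanced than C2-C4.

Now the meta path, where the alkyne carbons have swapped partners. Its saddle point has C6-C4 at 2.13 Å and C2-C5 at 2.50 Å at the meta transition state. C6-C4 has made 36% of its change in bond order, and C2-C5 has made 20% of its change in bond order. On this path, at the meta transition state, C6-C4 is further along than C2-C5.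

Where do these saddle points lie along their paths? The transition state is early in both paths.

With both geometries in hand, return to the energy. The barrier in electronic energy above the separated molecules at ωB97M-V/def2-TZVP//B3LYP-D3(BJ)/def2-SVP in the gas phase of the para path and that of the meta path lie 0.1 kcal/mol apart, which counts as about the same. On these barriers, the para path and the meta path lie too close to name a winner.

What about the products, once the ring has closed on each path? The reaction energy in electronic energy between the separate, relaxed molecules of the two sides at ωB97M-V/def2-TZVP//B3LYP-D3(BJ)/def2-SVP in the gas phase on the meta path, -70.0 kcal/mol, and that on the para path, -70.1 kcal/mol, are about the same.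

One last pair of barriers is worth a look, and I leave you to set it beside the pair above. The barrier in electronic energy above the separated molecules at B3LYP-D3(BJ)/def2-SVP in the gas phase on the meta path, 13.7 kcal/mol, is higher than that on the para path, 12.4 kcal/mol.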